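I start from the drawing: `CO[B:4](OC)[CH2:5]/[CH:8]=[CH:3]/c1ccc(Cl)cc1>>CO[B:4](OC)[C@@H:3](c1ccc(Cl)cc1)[CH:8]=[CH2:5]`. Boron B4 carries two methoxy groups and one carbon, the methylene end C5. C5 is bonded to C8, and C8 is double-bonded to C3. C3 carries a hydrogen and a phenyl ring, with chlorine at the ring position opposite that bond. So boron starts on C5 and ends on C3, the carbon with the ring. I commit to the bond changes. B4-C3 forms. B4-C5 breaks. C5-C8 rises to a double bond. C8-C3 drops to a single bond. On the right, C3 is a stereocentre, with boron, the ring, a hydrogen and the vinyl group on it. The step drawn here, read from left to right, is a 1,3-borotropic shift of an allylboron compound.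

The saddle point and the minima on both sides were optimised at B3LYP-D3(BJ)/def2-SVP, in gas phase. Every other level is a single point on those structures. I have three questions now. How high is the barrier at the geometry's own level? What does each other level give for this saddle point? How far does each of those barriers stand from the geometry's own? Energies are given in electronic energy at B3LYP-D3(BJ)/def2-SVP in the gas phase, unless something else is named, and a barrier is counted from the reactant at its lowest located minimum.

I take the geometry's own level at once, and the step has a 42.8 kcal/mol barrier in electronic energy above the reactant at its lowest located minimum at B3LYP-D3(BJ)/def2-SVP in the gas phase. I keep the basis set for the next number, and the calculation gives a 45.5 kcal/mol barrier in electronic energy above the reactant at its lowest located minimum at B3LYP/def2-SVP//B3LYP-D3(BJ)/def2-SVP in the gas phase. Now I change functional and basis set, and the step has a 39.8 kcal/mol barrier in electronic energy above the reactant at its lowest located minimum at M06-2X/6-311+G(d,p)//B3LYP-D3(BJ)/def2-SVP in the gas phase. The remaining level brings a 39.8 kcal/mol barrier in electronic energy above the reactant at its lowest located minimum at PBE0-D3(BJ)/def2-TZVP//B3LYP-D3(BJ)/def2-SVP in the gas phase.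

Now the other end of the path. How does the product, with boron on C3, stand against the reactant, with boron on C5? At the geometry's own level I find a reaction energy in electronic energy between the separate, relaxed molecules of the two sides at B3LYP-D3(BJ)/def2-SVP in the gas phase that comes to 5.8 kcal/mol. With the same basis set I note a reaction energy in electronic energy between the separate, relaxed molecules of the two sides at B3LYP/def2-SVP//B3LYP-D3(BJ)/def2-SVP in the gas phase that comes to 9.0 kcal/mol. The next level brings a reaction energy in electronic energy between the separate, relaxed molecules of the two sides at M06-2X/6-311+G(d,p)//B3LYP-D3(BJ)/def2-SVP in the gas phase that comes to 4.1 kcal/mol. The remaining one has a reaction energy in electronic energy between the separate, relaxed molecules of the two sides at PBE0-D3(BJ)/def2-TZVP//B3LYP-D3(BJ)/def2-SVP in the gas phase that comes to 6.1 kcal/mol.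

I return to the barriers and measure each against the geometry's own level, in the same order. I begin with the level that shares the basis set: going from B3LYP-D3(BJ)/def2-SVP to B3LYP/def2-SVP//B3LYP-D3(BJ)/def2-SVP, in electronic energy in the gas phase, raises the barrier, counted from the reactant at its lowest located minimum, by 2.7 kcal/mol. For the next one, going from B3LYP-D3(BJ)/def2-SVP to M06-2X/6-311+G(d,p)//B3LYP-D3(BJ)/def2-SVP, in electronic energy in the gas phase, lowers the barrier, counted from the reactant at its lowest located minimum, by 3.0 kcal/mol. And for the remaining one, going from B3LYP-D3(BJ)/def2-SVP to PBE0-D3(BJ)/def2-TZVP//B3LYP-D3(BJ)/def2-SVP, in electronic energy in the gas phase, lowers the barrier, counted from the reactant at its lowest located minimum, by 2.9 kcal/mol.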